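A: On seeing `O=[N+]([O-])[C:3](/[CH:9]=[CH:2]/COC[CH:4]=[CH2:6])=[CH2:5]>>O=[N+]([O-])[C:3]1=[CH:9][C@H:2]2COC[C@@H:4]2[CH2:6][CH2:5]1` the forecaster thought of a diene running from C5 through C3 and C9 to C2, closing onto the tethered alkene C4-C6.

B: What does the drawing itself show?

A: C3 carries the nitro group, and C5 is the methylene end of its double bond. C2 is the far end of the other double bond. From C2 a tether of two methylene groups and an ether oxygen runs to C4, and C6 is the terminal carbon of the alkene. The bonds C2-C4 and C5-C6 form. C9-C3 rises to a double bond, and C2-C9, C3-C5 and C4-C6 each drop to a single bond. As drawn, from left to right, this step is an intramolecular Diels-Alder reaction.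

B: And the rings?

A: The product holds a five-membered ring with the oxygen in it, fused to a six-membered ring of carbons that bears the nitro group.

B: Where did the forecaster begin on the new bonds?

A: It expected two effects to compete. The short tether should pull C2 and C4 together, and that alone would make C2-C4 the more advanced bond. The forecaster reasoned that the nitro group would polarise the partners and make C5 the electrophilic end. It expected C6 to reach toward C5 ahead of the other pair.

B: Which effect was meant to win?

A: The forecaster judged that polarisation would win, with C5-C6 shorter than C2-C4 and the tether keeping the gap small.

B: The climb, and the place on the path?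

A: The forecaster reasoned that an unactivated alkene would push the barrier up. Both forming bonds should have a length typical of this kind of step, and the transition state should be central.

B: How high does the calculation go, then?

A: Here the level is ωB97M-V/def2-TZVP//B3LYP-D3(BJ)/def2-SVP in the gas phase, energies are told in free energy (low modes after Grimme, 1 atm) and a barrier is measured from the reactant at its lowest located minimum, save where something else is named. Across the functionals, keeping the structures of the saddle point and of the minima on both sides as B3LYP-D3(BJ)/def2-SVP gave them, the barrier in free energy (low modes after Grimme, 1 atm) above the reactant at its lowest located minimum in the gas phase is 19.9 kcal/mol at B3LYP-D3(BJ)/def2-SVP, 18.4 kcal/mol at B3LYP-D3(BJ)/6-31G(d), 23.8 kcal/mol at M06-2X/def2-TZVP, 24.5 kcal/mol at ωB97X-D/def2-TZVP and 24.0 kcal/mol at ωB97M-V/def2-TZVP. The blind forecast of 26.0 kcal/mol for the barrier in free energy (low modes after Grimme, 1 atm) above the reactant at its lowest located minimum at ωB97M-V/def2-TZVP//B3LYP-D3(BJ)/def2-SVP in the gas phase came out 2.0 kcal/mol too high, which counts as a hit.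

B: Does the surrounding medium shift that climb?

A: With acetonitrile, at B3LYP-D3(BJ)/def2-SVP, in electronic energy, the SMD (solvation model based on density) continuum model of acetonitrile in place of the gas phase lowers the barrier, counted from the reactant at its lowest located minimum, by 1.8 kcal/mol. With toluene, at B3LYP-D3(BJ)/def2-SVP, in electronic energy, the SMD (solvation model based on density) continuum model of toluene in place of the gas phase moves the barrier, counted from the reactant at its lowest located minimum, by 0.9 kcal/mol: the two values count as about the same.

B: Where does the path end, and is there a stop along the way?

A: The step closes with a reaction energy that comes to -35.3 kcal/mol in free energy (low modes after Grimme, 1 atm) between the reactant and the product, each at its lowest located minimum at ωB97M-V/def2-TZVP//B3LYP-D3(BJ)/def2-SVP in the gas phase. Along the path the bonds change in one stage.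

B: Now the saddle point itself. What of C2-C4?

A: The optimised structure has C2-C4 at 2.27 Å at the transition state; the forecast of 2.35 Å for C2-C4 came out 0.08 Å too long, which counts as a hit.

B: And C5-C6?

A: The same structure has C5-C6 at 2.28 Å; the forecast of 2.18 Å for C5-C6 came out 0.10 Å too short, which counts as a hit. C2-C4 at the transition state, 2.27 Å, and C5-C6, 2.28 Å, are about the same. The path closes with C2-C4 at 1.53 Å at the product end of the path and C5-C6 at 1.54 Å.

B: How far have the bonds come at the saddle point?

A: The bond orders are of Wiberg's kind, in the IAO basis and the charges are IAO charges, at B3LYP-D3(BJ)/def2-SVP. The new bonds stand with a C2-C4 bond order of 0.28 at the transition state and a C5-C6 bond order of 0.35. The bonds of the diene show a C9-C3 bond order of 1.30, a C2-C9 bond order of 1.53 and a C3-C5 bond order of 1.49. The alkene keeps a C4-C6 bond order of 1.56.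

B: And as progress along each forming bond?

A: C2-C4 stands at 29% of its change in bond order, and C5-C6 stands at 35% of its change in bond order. The two forming bonds have made 32% of their change in bond order on average. As to where that places the saddle point on the path, the blind forecast that the transition state would be central does not hold: this is an early transition state.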